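Let us put the step on the board and read it slowly: `COC(OC)[N+:8]([B-:6](Cl)(Cl)[CH2:7][CH:3]=[CH2:9])=[CH2:5]>>COC(OC)[N:8]([B:6](Cl)Cl)[CH2:5][CH2:9][CH:3]=[CH2:7]`. On the left, B6 carries two chlorines, the allyl chain through C7, and N8, and it bears a formal negative charge. N8 bears the formal positive charge. It holds three groups: B6, the methylene end C5 through a double bond, and a carbon with two methoxy groups. That carbon stays on N8 on both sides of the arrow. The allyl chain runs from C7 through C3 to C9, with the double bond between C3 and C9, so C9 is a terminal methylene carbon.

On the right, C9-C5 is a new bond and C7-B6 is lost. C3-C7 rises to a double bond, C9-C3 drops to a single bond, and N8-C5 drops to a single bond. Both formal charges are gone from the drawing, and B6 keeps its two chlorines and its link to N8. The step drawn here, read from left to right, is a transfer of the allyl group from boron to the imine carbon within the adduct of an allylborane with an imine, over a ring of six, giving an aminoborane.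

We now follow these atoms from the reactant end toward the product end, and two conventions go on the board. Here the level is B3LYP-D3(BJ)/def2-SVP in the gas phase, energies are told in electronic energy and a barrier is measured from the minimum at the reactant end of the path, save where something else is named, and the bond orders are of Wiberg's kind, in the IAO basis. What do C9-C5 and C7-B6 measure near the opening of the stretch in which the bonds change? Once 3% of the stretch of the path in which the bonds change lies behind, the electronic energy at B3LYP-D3(BJ)/def2-SVP in the gas phase has come to 4.0 kcal/mol above the minimum at the reactant end of the path; C9-C5 measures 2.88 Å (bond order 0.06), C7-B6 measures 1.65 Å (0.88).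

With C9-C5 closing and C7-B6 breaking, where does the transition state lie? The transition state lies at 51% of the stretch of the path in which the bonds change, and judged by how far the bond changes have come, the transition state is early. At the saddle point, the ring of N8, B6, C7, C3, C9 and C5 is a boat, with its six atoms lying roughly as in the boat form of cyclohexane and unlike its chair form.

How high does the saddle point with B6 and C5 in its ring stand? The climb comes out as a barrier of 11.3 kcal/mol at B3LYP-D3(BJ)/def2-SVP in the gas phase, in electronic energy, above the minimum at the reactant end of the path. Beside it stands a barrier of 14.9 kcal/mol at ωB97M-V/def2-TZVP//B3LYP-D3(BJ)/def2-SVP in the gas phase, in electronic energy, above the minimum at the reactant end of the path. The path has a single stage.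

Next we read C9-C5 and C7-B6 once again. Once 98% of the stretch of the path in which the bonds change lies behind, the electronic energy at B3LYP-D3(BJ)/def2-SVP in the gas phase has come to 13.4 kcal/mol below the minimum at the reactant end of the path; C9-C5 measures 1.58 Å (bond order 0.95), C7-B6 measures 2.59 Å (0.07). From the point at 98% of that stretch the energy has 9.5 kcal/mol yet to fall to the minimum at the product end of the path. The step carries a -22.9 kcal/mol reaction energy at B3LYP-D3(BJ)/def2-SVP in the gas phase, in electronic energy, between the minima at the two ends of the path.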